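Read along with me as you look at the reaction as drawn: `O=c1o[cH:8][cH:9][cH:4][c:1]1C(F)(F)F.C[C:6]#[CH:2]>>C[C:6]1=[CH:2][C@@:1]2(C(F)(F)F)C(=O)O[C@@H:8]1[CH:9]=[CH:4]2`. As drawn, from left to right, this step is a Diels-Alder reaction of a 2-pyrone with an alkyne.

What sits on the reacting atoms of the six-membered ring on the left? C1 carries the trifluoromethyl group and is bonded to the ring carbonyl carbon. C8 carries one hydrogen and is bonded to the ring oxygen. C4 and C9 each carry one hydrogen and link C1 to C8. And the alkyne? C6 carries the methyl group, and C2 carries one hydrogen.

Which bonds are new on the product side? C1-C2 forms, and C8-C6 forms. What becomes of the multiple bonds of the two reactants? C2-C6 is a triple bond on the left and a double bond on the right. C1-C4 drops to a single bond, C9-C8 drops to a single bond, and C4-C9 rises to a double bond.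

What do you find on the right? The product is bicyclic, and three bridges of two atoms each join C1 to C8. C1 has four carbon neighbours: the trifluoromethyl carbon, the carbonyl carbon, C2 and C4. C8 has C6, C9, the ring oxygen and one hydrogen.

All energies are electronic energies in the gas phase; by reaction energy is meant the difference between the separate, relaxed molecules of the two sides; one set of geometries, optimised at B3LYP-D3(BJ)/def2-SVP, serves both levels. The reaction energy of this step is -34.8 kcal/mol at M06-2X/def2-TZVP, -39.3 kcal/mol at ωB97M-V/def2-TZVP, a shift of -4.5 kcal/mol. Among the 389 steps counted for this class, shifts run from -5.9 kcal/mol to -4.3 kcal/mol in eight cases of ten, with a median of -4.9 kcal/mol; this step is among those counted and lies inside that span. For a further step in this class, the estimate of the reaction energy at ωB97M-V/def2-TZVP is the value at M06-2X/def2-TZVP less 4.9 kcal/mol; the margin is 1.0 kcal/mol, as far as that span reaches from the median; the margin is on the shift between the two levels alone, not on how accurate either level is. Applied to this step, the rule turns -34.8 kcal/mol into -39.7 kcal/mol (less 4.9 kcal/mol); at ωB97M-V/def2-TZVP the calculation gives -39.3 kcal/mol, a gap of 0.4 kcal/mol, inside the margin.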